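Which bonds are made and which are broken, and between which labelled atoms, is read from the reaction as drawn: `C[c:6]1[n:7][n:5][cH:9][n:2][n:3]1.CS(=O)(=O)[C:10](C)=[CH2:1]>>CS(=O)(=O)[C@:10]1(C)[C@H:9]2[N:5]=[N:7][C@:6](C)([N:3]=[N:2]2)[CH2:1]1`. The step drawn here, read from left to right, is a Diels-Alder reaction of an azine with an alkene.

The azine `C[c:6]1[n:7][n:5][cH:9][n:2][n:3]1` is a six-membered ring of four nitrogen atoms and two carbon atoms, and its atoms run in the order C6, N7, N5, C9, N2, N3. Two nitrogen atoms separate C6 from C9 on either path round the ring. C6 bears a methyl group, with N3 and N7 as its ring neighbours. C9 bears a hydrogen atom, with N2 and N5 as its ring neighbours. The alkene `CS(=O)(=O)[C:10](C)=[CH2:1]` has its double bond between C10 and C1. C1 is a methylene end with two hydrogen atoms. C10 bears a methyl group and a methylsulfonyl group, which is attached through its sulfur atom, and C10 carries no hydrogen.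

Two bonds form in this step. C6-C1 joins the ring carbon with the methyl group to the methylene end of the alkene. C9-C10 joins the ring carbon with the hydrogen atom to the alkene carbon with the methyl and methylsulfonyl groups. No bond is lost outright, and every other change is a change of bond order. C1-C10 drops to a single bond. In the azine, C6-N3, C6-N7, N2-C9 and N5-C9 each drop to a single bond, while N3-N2 and N7-N5 each rise to a double bond.

The product `CS(=O)(=O)[C@:10]1(C)[C@H:9]2[N:5]=[N:7][C@:6](C)([N:3]=[N:2]2)[CH2:1]1` is bicyclic: C6 and C9 are its bridgeheads, linked by three two-atom bridges, N7-N5, N3-N2 and C1-C10. C6 now bears its methyl group, C1, N3 and N7, C9 bears its hydrogen atom, C10, N2 and N5, and C10 is a quaternary carbon.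

Both barriers count from the separated molecules, at B3LYP-D3(BJ)/def2-SVP, with geometries and harmonic frequencies of that level, as ideal gases at 298.15 K and 1 atm each; in this class two molecules meet at the saddle point. The Gibbs free energy of activation is the electronic barrier plus the changes in zero-point energy and thermal enthalpy, plus the entropy term, which is minus the temperature times the change in entropy. The barrier goes from 9.8 kcal/mol in electronic energy to 27.0 kcal/mol in free energy: by +17.2 kcal/mol. The entropy term alone comes to +16.4 kcal/mol: at the saddle point two molecules move as one unit, and free motion has turned into vibration. 223 reactions counted for the class: a median correction of +16.0 kcal/mol, four in five between +15.1 kcal/mol and +17.0 kcal/mol; here it lies over that range. What to try on a further reaction of the class: add 16.0 kcal/mol, allow a margin of 1.0 kcal/mol; at least four cases in five stayed inside that. 9.8 kcal/mol plus 16.0 kcal/mol makes 25.8 kcal/mol; computed: 27.0 kcal/mol; the gap, 1.2 kcal/mol, lies outside the margin.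

How often such an estimate holds was counted on some computed cases of the class; for further cases it may hold less often.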